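`COC(=O)CC[CH2:3][N+:4]#[C-:1]`

How high is the climb when the methylene carbon of this chain moves from nitrogen to carbon, and what does the transition state look like?

On seeing only the structures, the forecaster thought that the methylene carbon C3 would move off N4 and across to the terminal carbon C1. The drawn structures give us the frame for that. In `[C-:1]#[N+:4][CH2:3]CCC(=O)OC` C3 is bonded to N4, and N4 is triple-bonded to C1. In `COC(=O)CC[CH2:3][C:1]#[N:4]` C3 is bonded to C1, and C1 is triple-bonded to N4. C3-N4 breaks and C3-C1 forms in the same step. The ester group stands at the other end of the chain.

As drawn, from left to right, this step is a rearrangement of an isocyanide to a nitrile.

Now follow the reasoning from there. The forecaster judged that the ester group would be a spectator, too remote from C3 to conjugate with it. It expected the step to behave like that of a plain primary alkyl isocyanide, and it reasoned that such a step should be slow. The forecaster pictured a bridged triangle with C3 above the middle of the old triple bond, and it expected the two partial bonds to be similar in length. The forecaster expected C3-N4 to be stretched well beyond a normal single bond. It expected C3-C1 to be still long. It reasoned that the departing N4 would still hold C3 slightly more tightly than the arriving C1. The forecaster reasoned that the nitrile would be considerably more stable than the isocyanide. It concluded that this energy release would pull the transition state toward the reactant and that the transition state would be early.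

Let us turn to the calculation and settle the terms for its energies: what follows is free energy (harmonic, 1 M) at ωB97X-D/def2-TZVP on geometries from B3LYP-D3(BJ)/def2-SVP in the gas phase wherever nothing else is named, with each barrier counted from the reactant at its lowest located minimum. Between the two ends of the step stands a reaction energy in free energy (harmonic, 1 M) between the separate, relaxed molecules of the two sides at ωB97X-D/def2-TZVP//B3LYP-D3(BJ)/def2-SVP in the gas phase that comes to -21.0 kcal/mol.

Now the climb you asked about. In the calculation, keeping the structures of the saddle point and of the minima on both sides as B3LYP-D3(BJ)/def2-SVP gave them, the barrier in free energy (harmonic, 1 M) above the reactant at its lowest located minimum in the gas phase is 41.2 kcal/mol at B3LYP-D3(BJ)/def2-SVP, 37.8 kcal/mol at M06-2X/6-31G(d), 41.7 kcal/mol at PBE0-D3(BJ)/def2-SVP, 42.2 kcal/mol at ωB97X-D/def2-SVP and 38.3 kcal/mol at ωB97X-D/def2-TZVP. The blind forecast of 38.0 kcal/mol for the barrier in free energy (harmonic, 1 M) above the reactant at its lowest located minimum at ωB97X-D/def2-TZVP//B3LYP-D3(BJ)/def2-SVP in the gas phase lies 0.3 kcal/mol under the calculated value and counts as a hit.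

You may also ask what a surrounding medium does to that climb. Going from the gas phase to a conductor-like polarizable continuum model of acetonitrile at B3LYP-D3(BJ)/def2-SVP, in electronic energy, moves the barrier, counted from the reactant at its lowest located minimum, by 0.6 kcal/mol, which counts as about the same, and going from the gas phase to the SMD (solvation model based on density) continuum model of acetonitrile at B3LYP-D3(BJ)/def2-SVP, in electronic energy, moves the barrier, counted from the reactant at its lowest located minimum, by 0.0 kcal/mol, which counts as about the same. Going from the gas phase to a conductor-like polarizable continuum model of toluene at B3LYP-D3(BJ)/def2-SVP, in electronic energy, moves the barrier, counted from the reactant at its lowest located minimum, by 0.3 kcal/mol, which counts as about the same, and going from the gas phase to the SMD (solvation model based on density) continuum model of toluene at B3LYP-D3(BJ)/def2-SVP, in electronic energy, moves the barrier, counted from the reactant at its lowest located minimum, by 0.1 kcal/mol, which counts as about the same.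

Next comes the saddle point itself. The optimised structure has a single imaginary frequency of 454i cm-1, and along the path the bonds change in one stage.

Take the bond that is lost. The path opens with C3-N4 measuring 1.42 Å at the reactant end of the path, and the saddle point has C3-N4 measuring 1.88 Å at the transition state. The forecast of 1.85 Å for C3-N4 is 0.03 Å shorter than the calculated value and counts as a hit.

Now the new bond. The path ends with C3-C1 measuring 1.46 Å at the product end of the path, and back at the saddle point the calculation has C3-C1 measuring 1.81 Å at the transition state. The forecast of 1.95 Å for C3-C1 is 0.14 Å longer than the calculated value and counts as a hit.

How far has each bond come? A word on terms helps here: by bond order is meant the Wiberg bond order in the IAO basis, by charge the IAO charge, at B3LYP-D3(BJ)/def2-SVP. The saddle point carries a C3-C1 bond order of 0.54 at the transition state beside a C3-N4 bond order of 0.44. The forecast that the departing N4 would still hold C3 slightly more tightly than the arriving C1 is not borne out.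

Let us look at the three reacting atoms one by one. The moving carbon starts with -0.14 e on C3 at the reactant end of the path and stands at -0.12 e on C3 at the transition state. The nitrogen starts with -0.12 e on N4 at the reactant end of the path and stands at -0.22 e on N4 at the transition state. The terminal carbon starts with -0.11 e on C1 at the reactant end of the path and stands at -0.10 e on C1 at the transition state.

The motion across the saddle point can be divided between the two bonds as well. C3-C1 makes up 40% of the stretching of the two forming and breaking bonds in the imaginary mode, and C3-N4 makes up 60% of the stretching of the two forming and breaking bonds in the imaginary mode.

That leaves the position of the saddle point along the path. C3-C1 has made 49% of its change in bond order at the transition state, and C3-N4 has made 58% of its change in bond order. On average the two forming and breaking bonds stand at 54% of their change in bond order. The blind forecast that the transition state would be early does not hold: the transition state is central.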